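How high is the barrier of this step, and how far does the number differ from one level of theory to the next?

Let us read the drawing before touching any energy: `CC(=O)[CH:9]=[N+:1]=[N-:6].COC(OC)[C:5]#[CH:2]>>COC(OC)[C:5]1=[CH:2][C@H:9](C(C)=O)[N:1]=[N:6]1`. C9 carries an acetyl group and one hydrogen, and it is bonded to N1, which in turn is bonded to the terminal N6. In the other partner, C2 is the end of the triple bond and carries a hydrogen, while C5 carries the carbon with the two methoxy groups. Two bonds form, C9-C2 and N6-C5, so the product holds a ring of five atoms: C5, C2, C9, N1 and N6. C9-N1 drops to a single bond, and C2-C5 stands as a double bond in the product. As drawn, from left to right, this step is a 1,3-dipolar cycloaddition of a diazo compound to an alkyne.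

The saddle point and the minima on both sides were optimised at B3LYP-D3(BJ)/def2-SVP. At the saddle point the reacting atoms form a ring of five atoms, and the carbonyl group on C9 is s-trans: its oxygen lies on the side of its bond to C9 away from the double bond C9-N1. Every other level here is a single point on those geometries. So what height does each level assign to this saddle point, and what reaction energy goes with it?

What follows is electronic energy at B3LYP-D3(BJ)/def2-SVP in the gas phase, with each barrier counted from the separated molecules, wherever nothing else is named. The starting level has a barrier of 12.2 kcal/mol in electronic energy above the separated molecules at B3LYP-D3(BJ)/def2-SVP in the gas phase. The step as a whole comes out with a reaction energy of -48.9 kcal/mol in electronic energy between the separate, relaxed molecules of the two sides at B3LYP-D3(BJ)/def2-SVP in the gas phase.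

Take next the level B3LYP-D3(BJ)/def2-TZVP, where the basis set changes. Its single point yields a barrier of 15.6 kcal/mol in electronic energy above the separated molecules at B3LYP-D3(BJ)/def2-TZVP//B3LYP-D3(BJ)/def2-SVP in the gas phase. For the whole step the same single points yield a reaction energy of -42.4 kcal/mol in electronic energy between the separate, relaxed molecules of the two sides at B3LYP-D3(BJ)/def2-TZVP//B3LYP-D3(BJ)/def2-SVP in the gas phase. From B3LYP-D3(BJ)/def2-SVP to B3LYP-D3(BJ)/def2-TZVP//B3LYP-D3(BJ)/def2-SVP the barrier, counted from the separated molecules, rises by 3.4 kcal/mol; both barriers are in electronic energy in the gas phase.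

Now a different name with that same basis set. Here the calculation has a barrier of 14.0 kcal/mol in electronic energy above the separated molecules at PBE0-D3(BJ)/def2-TZVP//B3LYP-D3(BJ)/def2-SVP in the gas phase. The step as a whole stands at a reaction energy of -52.9 kcal/mol in electronic energy between the separate, relaxed molecules of the two sides at PBE0-D3(BJ)/def2-TZVP//B3LYP-D3(BJ)/def2-SVP in the gas phase. From B3LYP-D3(BJ)/def2-SVP to PBE0-D3(BJ)/def2-TZVP//B3LYP-D3(BJ)/def2-SVP the barrier, counted from the separated molecules, rises by 1.8 kcal/mol; both barriers are in electronic energy in the gas phase.

Two further levels remain, each with a basis set of its own. One of them assigns a barrier of 14.0 kcal/mol in electronic energy above the separated molecules at M06-2X/6-31G(d)//B3LYP-D3(BJ)/def2-SVP in the gas phase. Its figure for the step is a reaction energy of -53.2 kcal/mol in electronic energy between the separate, relaxed molecules of the two sides at M06-2X/6-31G(d)//B3LYP-D3(BJ)/def2-SVP in the gas phase. From B3LYP-D3(BJ)/def2-SVP to M06-2X/6-31G(d)//B3LYP-D3(BJ)/def2-SVP the barrier, counted from the separated molecules, rises by 1.8 kcal/mol; both barriers are in electronic energy in the gas phase.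

The last one assigns a barrier of 16.8 kcal/mol in electronic energy above the separated molecules at ωB97X-D/6-311+G(d,p)//B3LYP-D3(BJ)/def2-SVP in the gas phase. For the step it has a reaction energy of -51.3 kcal/mol in electronic energy between the separate, relaxed molecules of the two sides at ωB97X-D/6-311+G(d,p)//B3LYP-D3(BJ)/def2-SVP in the gas phase. From B3LYP-D3(BJ)/def2-SVP to ωB97X-D/6-311+G(d,p)//B3LYP-D3(BJ)/def2-SVP the barrier, counted from the separated molecules, rises by 4.6 kcal/mol; both barriers are in electronic energy in the gas phase.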